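`C[Si](C)(C)C[C:6]1=[C:3](C#N)[C@@H:9]2O[C@H:4]1[CH:1]=[CH:7]2`

Bonds to make: none; bonds to break: C9-C3 and C4-C6, in `C[Si](C)(C)C[C:6]1=[C:3](C#N)[C@@H:9]2O[C@H:4]1[CH:1]=[CH:7]2>>C[Si](C)(C)C[C:6]#[C:3]C#N.o1[cH:9][cH:7][cH:1][cH:4]1`. As drawn, from left to right, this step is a retro-Diels-Alder loss of an alkyne from a 7-oxanorbornadiene to a furan.

Note for later: the reactant is a single bridged bicycle. Its six-membered carbon ring runs C9, C3, C6, C4, C1, C7, and one oxygen spans that ring, bonded to C9 and to C4. The oxygen divides the skeleton into two five-membered rings that share it. One of them holds the C6-C3 double bond, the other the C7-C1 double bond.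

C9 and C4 are the bridgeheads, each with one hydrogen, the oxygen and two ring carbons. C1 and C7 each carry one hydrogen and nothing else. Both substituents sit on the other alkene unit: C3 bears the cyano group, and C6 bears a methylene that carries the trimethylsilyl group.

Now the changes. C9-C3 breaks and C4-C6 breaks, and these two are the whole list of bonds lost. The remaining entries are changes of order between atoms that stay joined. C9-C7 rises to a double bond, C1-C4 rises to a double bond, and C7-C1 drops to a single bond. C6-C3, drawn double in the reactant, is a triple bond in the alkyne.

Two separate molecules stand on the right. One is the furan, a five-membered ring of the oxygen and four carbons, each carbon with its one hydrogen. The other is an open chain, the alkyne, with the cyano group on C3 and the silylated methylene on C6.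

The geometries come from B3LYP-D3(BJ)/def2-SVP; the barriers, electronic energies in the gas phase, count from the reactant at its lowest located minimum. From M06-2X/def2-TZVP to ωB97M-V/def2-TZVP this step's barrier goes from 35.8 kcal/mol to 40.2 kcal/mol: by +4.4 kcal/mol. The class's own record, 193 steps computed alike: a median move of +3.8 kcal/mol, eight of ten from +3.3 kcal/mol to +4.4 kcal/mol: this step lies at the upper edge of that span. What to allow for on a next step of this class computed alike: 0.6 kcal/mol around the barrier at M06-2X/def2-TZVP with the class's median added, as in eight of ten or more of these steps. For this step too the sum came within the allowance: 39.6 kcal/mol, 0.6 kcal/mol from its barrier at ωB97M-V/def2-TZVP; taken as it is, the barrier at M06-2X/def2-TZVP misses that at ωB97M-V/def2-TZVP by 4.4 kcal/mol; this step is itself among the 193 steps counted.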